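Which bonds have to be made and broken in `C[c:10]1[n:11][n:4][cH:9][n:5][n:3]1.CCO[C:2](C)=[CH2:8]>>CCO[C@@:2]1(C)[C@@:10]2(C)[N:11]=[N:4][C@H:9]([N:5]=[N:3]2)[CH2:8]1`, and does C10 end up joined to C2 and C9 to C8?

The step drawn here, read from left to right, is a Diels-Alder reaction of an azine with an alkene.

Yes, that is the pairing: C10-C2 forms and C9-C8 forms, two new bonds between the two molecules. The double bond C2-C8 drops to a single bond. Now take the molecules in turn. On the left stands `C[c:10]1[n:11][n:4][cH:9][n:5][n:3]1`, a six-membered ring of four nitrogens and two carbons. C10 and C9 lie opposite each other in it, with N11 and N4 on one side and N3 and N5 on the other; C10 carries a methyl group and C9 a hydrogen. Beside it stands `[CH2:8]=[C:2](C)OCC`, an alkene whose C2 carries a methyl group and an ethoxy group and whose C8 is a methylene end. Inside the ring, C10-N3, C10-N11, N5-C9 and N4-C9 each drop to a single bond, while N3-N5 and N11-N4 each rise to a double bond. The product `CCO[C@:2]1(C)[CH2:8][C@H:9]2[N:5]=[N:3][C@:10]1(C)[N:11]=[N:4]2` is bicyclic: C10 and C9 are its bridgeheads, linked by three bridges of two atoms each, N11-N4, N3-N5 and C2-C8.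

A reaction energy is the difference between the separate, relaxed molecules of the two sides; the geometries come from B3LYP-D3(BJ)/def2-SVP and stay the same at both levels; the comparison is of electronic energies in the gas phase. For this step the calculation gives a reaction energy of -3.6 kcal/mol at B3LYP/def2-SVP and of -15.2 kcal/mol at B3LYP-D3(BJ)/def2-SVP, a shift of -11.6 kcal/mol. Among the 586 steps counted for this class, the shift has a median of -10.4 kcal/mol, eight of ten from -12.3 kcal/mol to -8.6 kcal/mol; this step, one of those counted, lies inside that span. Given a further step of the class, take 10.4 kcal/mol off its reaction energy at B3LYP/def2-SVP to estimate the one at B3LYP-D3(BJ)/def2-SVP, usually to within 1.9 kcal/mol (how far the span above reaches from its median); the margin tells how well the one level can stand in for the other in this class, not how accurate either is. On this step: -3.6 kcal/mol less 10.4 kcal/mol gives -14.0 kcal/mol; the calculation at B3LYP-D3(BJ)/def2-SVP has -15.2 kcal/mol, 1.2 kcal/mol away, inside the margin.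

How often such an estimate holds was counted on some computed cases of the class; for further cases it may hold less often.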